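`C[C@@H:8]1[C:6](=O)[CH:1]=[C:2]1c1c(F)c(F)c(F)c(F)c1F`

One change between the two structures: the group on C2 is pentafluorophenyl in `C[C@@H:8]1[C:6](=O)[CH:1]=[C:2]1c1c(F)c(F)c(F)c(F)c1F` and tert-butoxy in `C[C@H:8]1[C:6](=O)[CH:1]=[C:2]1OC(C)(C)C`. Nothing else differs, apart from the configuration drawn at C8, which is arbitrary here because mirror images have the same energies. The atom that ties the group to C2 is a ring carbon of the aryl group in the first molecule and an oxygen in the second. Both molecules are four-membered ring ketones with one ring double bond.

For the pentafluorophenyl member the step is drawn as `C[C@@H:8]1[C:6](=O)[CH:1]=[C:2]1c1c(F)c(F)c(F)c(F)c1F>>C/[CH:8]=[C:2](/c1c(F)c(F)c(F)c(F)c1F)[CH:1]=[C:6]=O`. The tert-butoxy member is drawn the same way, with its own group: `CC(C)(C)O[C:2]1=[CH:1][C:6](=O)[C@@H:8]1C>>CC(C)(C)O/[C:2](=[CH:8]/C)[CH:1]=[C:6]=O`. Reading the labels, C6-C8 breaks and the ring opens into a chain. C6-C1 rises to a double bond, C2-C8 rises to a double bond, and C1-C2 drops to a single bond.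

Where does the group sit relative to all this? C2 is neither end of the breaking bond. It is bonded directly to C8, an atom that loses a bond, and it is an end of both C2-C8 and C1-C2. Open questions for later me: how high is each barrier, what happens at the two ends of C6-C8 in each transition state, and where does each step end?

A note on the energies: barriers are counted from the reactant at its lowest located minimum; unless something else is named they are given in electronic energy, in the gas phase, at ωB97M-V/def2-TZVP//B3LYP-D3(BJ)/def2-SVP. Back to the group on C2: going from the pentafluorophenyl member to the tert-butoxy member lowers the barrier in electronic energy above the reactant at its lowest located minimum at ωB97M-V/def2-TZVP//B3LYP-D3(BJ)/def2-SVP in the gas phase by 1.9 kcal/mol, from 33.7 kcal/mol to 31.8 kcal/mol. For comparison, the barrier in electronic energy above the reactant at its lowest located minimum at B3LYP-D3(BJ)/def2-SVP in the gas phase for the tert-butoxy member, 28.3 kcal/mol, is lower than that for the pentafluorophenyl member, 30.7 kcal/mol.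

Now each transition state, one member beside the other. A note on terms: bond orders are Wiberg bond orders in the IAO basis and charges are IAO charges, at B3LYP-D3(BJ)/def2-SVP. As for the place of the saddle point on the path, the transition state is late in both members.

Start with the breaking bond and with C6, the carbonyl carbon, the end that has no direct bond to C2. How far has C6-C8 gone in each member, and what charge sits on C6? On these two counts, the two members are about the same in the share of its change in bond order that C6-C8 has made and the charge on C6, all at the transition state.

Then the end of the path: where does each ring opening land relative to its own reactant? For the two open chains, the reaction energy in electronic energy between the reactant and the product, each at its lowest located minimum at ωB97M-V/def2-TZVP//B3LYP-D3(BJ)/def2-SVP in the gas phase for the tert-butoxy member, 8.9 kcal/mol, is higher than that for the pentafluorophenyl member, 1.3 kcal/mol.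

That leaves C8, the other end of the breaking bond and the neighbour of C2. At this atom, the charge on C8 at the transition state of the tert-butoxy member, -0.24 e, is more negative than that at the transition state of the pentafluorophenyl member, -0.19 e.

Does the charge on C8 at the transition state go along with the barrier here?

In this pair the lower barrier in electronic energy above the reactant at its lowest located minimum at ωB97M-V/def2-TZVP//B3LYP-D3(BJ)/def2-SVP in the gas phase goes with the more negative charge on C8 at the transition state.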